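In `C[C:10](CO)=[CH2:1].CC(C)[C:3](=[O:6])[O:5][OH:8]>>C[C@:10]1(CO)[CH2:1][O:8]1.CC(C)[C:3]([OH:6])=[O:5]`, C10 of the alkene carries a methyl group and a hydroxymethyl group, and its partner in the double bond, C1, is a terminal methylene, while C3 of the peracid carries an isopropyl group. The step drawn here, read from left to right, is an epoxidation of an alkene by a peracid (the Prilezhaev reaction). On the left stand an allylic alcohol, `[CH2:1]=[C:10](C)CO`, and the peracid `CC(C)[C:3](=[O:6])[O:5][OH:8]`, in which C3 is double-bonded to O6 and single-bonded to O5, O5 is joined to O8, and O8 bears H8. On the right stand the epoxide `C[C@:10]1(CO)[CH2:1][O:8]1` and the carboxylic acid `CC(C)[C:3](=[O:5])[OH:6]`. The epoxide is a three-membered ring of two carbons and one oxygen, drawn with a single configuration at its substituted ring carbon. O8 passes from O5 to the alkene: the O8-O5 bond breaks, and C1-O8 and C10-O8 are new bonds. C1-C10 drops to a single bond. H8 passes from O8 to O6: the O8-H8 bond breaks, and H8-O6 is a new bond. In the acid, O5-C3 rises to a double bond, and C3-O6 drops to a single bond. Only the level of the energy changes: the geometries are those of B3LYP-D3(BJ)/def2-SVP; each reaction energy is taken between the separate, relaxed molecules of the two sides; all energies are electronic energies in the gas phase. At B3LYP-D3(BJ)/def2-SVP this step's reaction energy is -51.9 kcal/mol; at ωB97M-V/def2-TZVP it is -53.0 kcal/mol; the shift is -1.1 kcal/mol. In this class, with 503 steps counted, shifts run from -2.8 kcal/mol to -1.4 kcal/mol in eight cases of ten, with a median of -2.0 kcal/mol; this step is among those counted and lies over that span. Given a further step of the class, take 2.0 kcal/mol off the value at B3LYP-D3(BJ)/def2-SVP, and the result estimates its reaction energy at ωB97M-V/def2-TZVP; the margin is 0.8 kcal/mol, that span's farthest reach from its median; what the margin covers is the shift's spread among the counted steps, not the error of either level. This step by the rule: -51.9 kcal/mol less 2.0 kcal/mol comes to -53.9 kcal/mol; the calculation at ωB97M-V/def2-TZVP has -53.0 kcal/mol, a gap of 0.9 kcal/mol, outside the margin.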